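`C/[N:5]=[C:9](\CC#N)[O:7][c:4]1ccccc1>>C[N:5]([C:9](CC#N)=[O:7])[c:4]1ccccc1`

`COC(OC)/[C:9](=[N:5]\C)[O:7][c:4]1ccccc1>>COC(OC)[C:9]([N:5](C)[c:4]1ccccc1)=[O:7]`

The pair shown is made of two reactions of a single class: from left to right as drawn, a Chapman rearrangement each time.

Constant in the cyanomethyl member and the dimethoxymethyl member: one molecule on the left-hand side, one molecule on the right-hand side, and the same labelled atoms at the centre of the change. On the left, C9 is joined to O7 by a single bond and to N5 by a double bond; O7 is attached to C4, a carbon of a phenyl ring, and N5 bears a methyl group. On the right, each member is an amide: N5 holds the methyl group, the phenyl ring through C4, and C9, while O7 is a carbonyl oxygen on C9. The new bond on the right-hand side is C4-N5, and C4-O7 is lost. O7-C9 rises to a double bond, and C9-N5 drops to a single bond.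

The one changed group stands on C9. In the cyanomethyl member it is a methylene carbon bearing a cyano group; in the dimethoxymethyl member it is a carbon bearing one hydrogen and two methoxy groups. On both sides it sits directly on C9, an atom whose bonds to O7 and N5 change. Its attachment carbon lies three bonds from C4 on either side, through O7 on the left and through N5 on the right.

Only the kind of energy changes; level and medium stay B3LYP-D3(BJ)/def2-SVP and the gas phase; right-hand side less left-hand side, taken between the reactant and the product, each at its lowest located minimum: that is either member's reaction energy; the same structures, optimised at B3LYP-D3(BJ)/def2-SVP, are used for both kinds of energy, and the harmonic frequencies come from that level; which member has the lower, that is the more negative, reaction energy is said only for differences above 1.0 kcal/mol; in the free energies the temperature is 298.15 K and each molecule is an ideal gas at 1 atm.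

For the reaction energy in electronic energy the calculation returns -23.1 kcal/mol for the cyanomethyl member and -21.5 kcal/mol for the dimethoxymethyl member; the difference comes to 1.6 kcal/mol, and the lower value belongs to the cyanomethyl member.

The reaction energies in free energy are -21.2 kcal/mol (the cyanomethyl member) and -19.8 kcal/mol (the dimethoxymethyl member); the two differ by 1.4 kcal/mol, with the cyanomethyl member the lower.

On paper, the dimethoxymethyl member's reaction forwards and the cyanomethyl member's backwards add up to an exchange, whose energy is the dimethoxymethyl member's reaction energy less the cyanomethyl member's.

The step from electronic energy to free energy changes the reaction energy of the cyanomethyl member by +1.9 kcal/mol and that of the dimethoxymethyl member by +1.7 kcal/mol; the difference was +1.6 kcal/mol and becomes +1.4 kcal/mol: a change of 0.2 kcal/mol.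

The count for this class covers 178 pairs built from 132 reactions: signs aside, the median is 1.0 kcal/mol for a reaction energy's shift and 0.5 kcal/mol for a difference's change, and 0.9 kcal/mol bounds the change in eight pairs out of ten; ranking is possible in electronic energy for 67 pairs: in free energy the ranking comes out the same in 55, opposite in none, too close to call in 12; this pair was itself counted.

For one more pair from the class, estimate the difference in free energy by the one in electronic energy; eight times out of ten the two lie within 0.9 kcal/mol; the ranking is kept in 55 of 67 ranked pairs; single reaction energies are shifted at least twice as much, 1.0 kcal/mol against 0.5 kcal/mol in the median; what is measured is the change of the kind of energy, not the error of the harmonic treatment.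

This pair: a change of 0.2 kcal/mol in the difference, within the 0.9 kcal/mol that covers eight pairs in ten; in electronic energy as in free energy, the lower reaction energy belongs to the cyanomethyl member.

How often such an estimate holds was counted on some computed cases of the class; for further cases it may hold less often.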